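Reading `O=[c:2]1[o:3][n:7][c:6](-[c:5]2cccc(F)c2)[o:4]1` as drawn, for later: the ring holds five atoms, C2, O3, N7, C6 and O4. C2 is the ring carbonyl carbon: it carries an exocyclic oxygen and is bonded to the two ring oxygens, O3 and O4. O3 links C2 to the nitrogen N7, so the ring contains a nitrogen-oxygen single bond. C6 is the other ring carbon: it stands between N7 and O4 and carries the aryl group through C5. That aryl group is a phenyl ring with one fluorine, meta to C5. N7 bears nothing beyond its two ring neighbours, and the same goes for O3 and O4.

The whole step as drawn: `O=[c:2]1[o:3][n:7][c:6](-[c:5]2cccc(F)c2)[o:4]1>>O=[C:2]=[O:3].Fc1ccc[c:5]([N:7]=[C:6]=[O:4])c1`.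

The step drawn here, read from left to right, is a loss of carbon dioxide from a dioxazolone to an isocyanate (the Lossen type).

Three bonds break. N7-O3 breaks, which opens the ring at its nitrogen-oxygen link. C2-O4 breaks, which cuts the carbonyl carbon off from the second ring oxygen. C5-C6 breaks, which takes the aryl group off C6. One bond forms: C5-N7, a new bond from the aryl carbon to the nitrogen. Two further bonds change order: O3-C2 rises to a double bond, and C6-O4 rises to a double bond. The fluorine and the bonds inside the aryl ring stand outside all of these changes.

New on the right: C2 bears two doubly bonded oxygens, O3 and the exocyclic one, in carbon dioxide `O=C=O`; N7 bears the aryl group, and C6 bears only N7 and O4, in the isocyanate `O=C=Nc1cccc(F)c1`.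

Counted from the reactant at its lowest located minimum; in this class one molecule passes through the saddle point; all at B3LYP-D3(BJ)/def2-SVP in the gas phase, the geometries and harmonic frequencies too.

Vibrations keep half a quantum each even at absolute zero: the zero-point energy; its change on the way to the saddle point goes into the barrier.

This reaction's barrier: 42.5 kcal/mol in electronic energy, 39.2 kcal/mol with zero-point energy; the correction is -3.3 kcal/mol.

Four in five of 233 counted reactions of the class show a correction from -3.3 kcal/mol to -3.0 kcal/mol, median -3.2 kcal/mol.

For a further reaction of the class: its electronic barrier less 3.2 kcal/mol, margin 0.2 kcal/mol: enough in at least four of five counted reactions.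

Here: 39.3 kcal/mol with the median correction, 39.2 kcal/mol by the calculation: 0.1 kcal/mol apart, inside the margin.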